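`[Au+:3]<-1(<-[C:1](#[C:5]1c1cn(C[C@@H]2C[C@H](CO)c3c2cccc3)c(=O)nc1[NH2:4])C)<-[P:2](C)(C(C)(C)C)C(C)(C)C`

My organic partner is a pyrimidinone with an amino group and an alkyne on neighbouring ring carbons, and gold Au3 sits on that alkyne through C5 and C1: `[Au+:3]<-1(<-[C:1](#[C:5]1c1cn(C[C@@H]2C[C@H](CO)c3c2cccc3)c(=O)nc1[NH2:4])C)<-[P:2](C)(C(C)(C)C)C(C)(C)C>>[Au:3]([C:5]1c2c([NH2+:4][C:1]=1C)nc(=O)n(c2)C[C@H]1c2c(cccc2)[C@@H](CO)C1)<-[P:2](C(C)(C)C)(C(C)(C)C)C`. Arrows mark atoms through which ligands lend electrons to the metal, and neighbouring carbons with arrows are held side-on as one unit. In the starting complex Au3 carries di-tert-butylmethylphosphine. The complex bears one positive charge in all, with no counterion. The source of both energies and geometries is a neural network potential named OrbMol v2.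

I read the organic part atom by atom. C5 is bonded to the pyrimidinone ring. C1 carries a methyl group. N4 is the amino nitrogen, on the ring carbon next to the one holding C5. A ring nitrogen carries a methylene link to an indane, and that indane bears a hydroxymethyl group. I see the same stereocentres at both ends of the step. What happens here is the closure of a five-membered ring by a neighbouring heteroatom on a gold-bound alkyne. In the drawing C1-N4 forms while Au3-C1 breaks. In the end drawing, Au3 sits on C5 alone, C1 carries N4 and the methyl group, and N4 keeps its hydrogens and bears the charge.

The drawing gives me atoms and connections, and I still have questions. How far has N4 come at the top of the path? Which alkyne carbon keeps the gold? Does the alkyne stretch early or late? Does the angle at C5 open in stages? Does the gold stay in line with its phosphorus and C5? Does P2 stay firmly on Au3?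

I start with the attack. C1-N4 is 2.23 Å at the saddle point and 1.53 Å in the product form. Now I turn to the gold. At the transition state Au3-C1 measures 2.84 Å; it is 2.28 Å in the reactant form and 3.11 Å in the product form. Au3-C5 reads 2.10 Å in the transition state, against 2.30 Å in the reactant form and 2.06 Å in the product form. Next I check the carbon pair. C5-C1 is 1.23 Å in the reactant form, 1.26 Å in the transition structure and 1.34 Å in the product form. I follow the angles at C5 and Au3. In the reactant form the angle Au3-C5-C1 is 74°, at the transition state 113°, in the product form 131°. The angle P2-Au3-C5 is 173° at the saddle and 175° in the product form. The last distance I read belongs to the phosphorus. In the reactant form Au3-P2 is 2.31 Å, at the transition state 2.31 Å, in the product form 2.32 Å.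

Now I want the energies. How much does the climb cost, and where does the final form lie? OrbMol v2 approximates ωB97M-V/def2-TZVPD, and a small network trained at that level on similar steps corrected its electronic energies. The electronic energies hold no zero-point energy. Values are gas-phase electronic energy, measured from the starting form. The path passes through a saddle point 20.6 kcal/mol above the start. The path was followed from a single starting conformer. Counted from the start, the final form is 2.4 kcal/mol higher. From there I read a return barrier of 18.2 kcal/mol.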